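`c1cc([C@@H:5]2[CH:2]=[CH:3][CH2:6][N:7]=[N:1]2)co1>>c1cc(/[CH:5]=[CH:2]\[CH:3]=[CH2:6])co1.[N:1]#[N:7]`

`C[Si](C)(C)C[C@H:5]1[CH:2]=[CH:3][CH2:6][N:7]=[N:1]1>>C[Si](C)(C)C/[CH:5]=[CH:2]\[CH:3]=[CH2:6].[N:7]#[N:1]`

One class holds both reactions shown: taken from left to right as drawn, either one is a retro-Diels-Alder loss of dinitrogen from a 3,6-dihydropyridazine to a diene.

The 3-furyl member and the (trimethylsilyl)methyl member share a six-membered dihydropyridazine ring on the left-hand side, with two adjacent nitrogen atoms. In that ring C5 is bonded to C2, C2 to C3, C3 to C6, C6 to N7, N7 to N1 and N1 to C5, and C2-C3 and N7-N1 are drawn as double bonds. The right-hand side of each member holds two molecules: an open-chain diene made of C5, C2, C3 and C6, and dinitrogen made of N1 and N7. Two bonds break, C5-N1 and C6-N7. C5-C2 rises to a double bond, C3-C6 rises to a double bond, C2-C3 drops to a single bond, and N7-N1 rises to a triple bond. The one group changed is the substituent on C5: a furan ring bonded through its ring carbon in the 3-furyl member, and a (trimethylsilyl)methyl group bonded through its methylene carbon in the (trimethylsilyl)methyl member. On the left-hand side this group sits directly on C5, an atom that loses its bond to N1. On the right-hand side it sits on C5 at one terminus of the diene, and C6 at the other terminus carries hydrogen atoms alone.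

The four numbers rest on the structures optimised in the gas phase; right-hand side less left-hand side, taken between the separate, relaxed molecules of the two sides: that is either member's reaction energy; only the medium changes; the reaction energies stay electronic and at B3LYP-D3(BJ)/def2-SVP; lower means more negative or less positive, and a lower member is named only where the two differ by more than 1.0 kcal/mol.

The 3-furyl member's reaction energy in the gas phase amounts to -36.5 kcal/mol, the (trimethylsilyl)methyl member's to -33.2 kcal/mol: a difference of 3.3 kcal/mol, and the 3-furyl member lies lower.

In a conductor-like polarizable continuum model of acetonitrile the 3-furyl member shows a reaction energy of -33.8 kcal/mol, the (trimethylsilyl)methyl member one of -30.9 kcal/mol; the difference comes to 2.9 kcal/mol, and the lower value belongs to the 3-furyl member.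

Subtracting the 3-furyl member's reaction energy from the (trimethylsilyl)methyl member's gives the energy of a formal exchange: the (trimethylsilyl)methyl member's reaction forwards, the 3-furyl member's backwards.

As the medium changes, the 3-furyl member's reaction energy shifts by +2.7 kcal/mol, the (trimethylsilyl)methyl member's by +2.3 kcal/mol; that takes the difference from +3.3 kcal/mol to +2.9 kcal/mol: a change of 0.4 kcal/mol.

The count for this class covers 315 pairs built from 253 reactions: a reaction energy shifts by 3.2 kcal/mol in the median, a difference by 0.4 kcal/mol (sizes only); eight in ten differences change by 0.8 kcal/mol at most; ranking is possible in the gas phase for 240 pairs: in the conductor-like model of acetonitrile the ranking comes out the same in 221, opposite in 1, too close to call in 18; this pair was itself counted.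

Looking ahead to the next pair of this class, carry the difference in the gas phase over unchanged; eight times out of ten the difference in the conductor-like model of acetonitrile lies within 0.8 kcal/mol of that; in 221 of the 240 ranked pairs the lower member stays the same; one reaction energy alone shifts by 3.2 kcal/mol in the median, at least double the 0.4 kcal/mol of a difference; the 0.8 kcal/mol reflects how the differences scatter, not how accurate the continuum model is.

For this pair the rule is off by 0.4 kcal/mol, a miss within the 0.8 kcal/mol that covers eight pairs in ten; the 3-furyl member stays the lower member, in the gas phase and in the conductor-like model of acetonitrile.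

How often such an estimate holds was counted on some computed cases of the class; for further cases it may hold less often.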